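In `CCOC(=O)[C:6]1=[C:4](C(=O)OC)[CH2:7][C:3](=[O:9])[CH2:1]1>>CCOC(=O)[C:6]([C:4](C(=O)OC)=[CH2:7])=[CH2:1].[C-:3]#[O+:9]`, the bonds that have to be broken are C7-C3 and C1-C3. As drawn, from left to right, this step is a cheletropic loss of carbon monoxide from a cyclic ketone to a diene. The reactant, `CCOC(=O)[C:6]1=[C:4](C(=O)OC)[CH2:7][C:3](=[O:9])[CH2:1]1`, is a five-membered ring of C1, C3, C7, C4 and C6 that holds a ketone and a carbon-carbon double bond. C3 is the carbonyl carbon: it carries O9 by a double bond, bears no hydrogen, and is joined to the two methylene carbons C1 and C7. C1 is bonded to C6 and C7 to C4, and C4-C6 is the double bond of the ring. C6 carries an ethyl ester group and C4 a methyl ester group, each through the carbonyl carbon of the ester. On the product side stand two separate molecules. One is the open-chain diene `[CH2:7]=[C:4]([C:6](=[CH2:1])C(=O)OCC)C(=O)OC`, a four-carbon chain with C1 and C7 as its methylene ends and C6 and C4 as its inner carbons. The other is `[C-:3]#[O+:9]`, carbon monoxide, made up of C3 and O9. C6-C1 rises to a double bond, C7-C4 rises to a double bond, and C4-C6 drops to a single bond. C3-O9 is drawn as a triple bond in the product, with a formal negative charge on C3 and a formal positive charge on O9. No bond joins atoms that stand apart in the reactant. Each new double bond runs from a methylene carbon to a carbon bearing an ester group. All energies are electronic energies in the gas phase; one set of geometries, optimised at B3LYP-D3(BJ)/def2-SVP, serves both levels; a reaction energy is the difference between the separate, relaxed molecules of the two sides. From B3LYP/def2-SVP to B3LYP-D3(BJ)/def2-SVP this step's reaction energy goes from 27.2 kcal/mol to 29.4 kcal/mol: the reaction energy shifts by +2.2 kcal/mol. Among the 454 steps counted for this class, shifts run from +2.7 kcal/mol to +4.2 kcal/mol in eight cases of ten, with a median of +3.7 kcal/mol; this step is among those counted and lies under that span. As to a further step of the class, its reaction energy at B3LYP/def2-SVP plus 3.7 kcal/mol stands for the one at B3LYP-D3(BJ)/def2-SVP; the margin is 1.0 kcal/mol, as far as that span reaches from the median; what the margin covers is the shift's spread among the counted steps, not the error of either level. This step by the rule: 27.2 kcal/mol plus 3.7 kcal/mol comes to 30.9 kcal/mol; the value computed at B3LYP-D3(BJ)/def2-SVP is 29.4 kcal/mol, a gap of 1.5 kcal/mol, outside the margin. B3LYP-D3(BJ)/def2-SVP puts this step's reaction energy too high: on the same geometries ωB97M-V/def2-TZVP gives +23.7 kcal/mol.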